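Take the drawn structures, class: `[CH2:4]([Br:6])CCC[N:8](Cc1occc1)[C@@H]1C[C@H]2C[C@H](C2(C)C)[C@H]1C>>CC1([C@H]2C[C@@H]1C[C@@H]([N+:8]1([CH2:4]CCC1)Cc1ccco1)[C@@H]2C)C.[Br-:6]`. What sits on N8? Three carbon groups: a furan ring held through a methylene link, a ring carbon of the bicyclic framework, and a straight chain of four carbons. That ring carbon has a neighbour carrying a methyl group, and the framework also has a carbon bearing two methyl groups. And at the tip of the chain? There you find C4, a methylene carbon bonded to Br6, with one carbon neighbour and two hydrogens.

As drawn, the step is a ring closure in which an amine displaces bromide from its own chain.

Which bonds change? N8-C4 forms and C4-Br6 breaks. The product carries a new five-membered ring. On the right, N8 bears four carbon groups and a formal positive charge, and Br6 stands alone as bromide.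

What do the lengths look like? In the reactant you have C4-Br6 of length 1.95 Å at the path's reactant end. The computed saddle point shows N8-C4 measuring 1.98 Å and C4-Br6 at 2.55 Å at the transition state. In the product you find N8-C4 of length 1.51 Å at the end of the path.

Now to the bonds themselves, and note that GFN2-xTB supplied the Wiberg bond orders. How far has each bond changed at the transition state? The calculation finds an N8-C4 bond order of 0.38 at the saddle, beside a C4-Br6 bond order of 0.50.

So what is the barrier?

The origin of the coordinates and energies is OrbMol v2, which is a neural network potential. For the energies, note that the measure is gas-phase electronic energy, from the reactant-side minimum, where nothing else is named. For this ring closure the calculation gives a barrier of 29.7 kcal/mol. The path started from one starting conformer.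

And where does the step finish, energetically? The computed answer is a reaction energy of 15.0 kcal/mol between the minima at either end, where the products lie together as an ion pair. The potential approximates ωB97M-V with def2-TZVPD. The reaction energy is uphill only because nothing solvates the ions in the gas phase: in a polar solvent such a ring closure runs downhill, to the ammonium salt.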